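Study notes, for later me. Start at the reactant end of the path, where nothing has begun to change and boron still sits on carbon. The reaction as drawn: `C[B:6](C)[CH2:3][C:1](CC#N)=[O:2]>>C[B:6](C)[O:2][C:1](CC#N)=[CH2:3]`. As drawn, from left to right, this step is a 1,3-shift of boron from carbon to oxygen in an alpha-boryl ketone.

Take the reactant atom by atom. `C[B:6](C)[CH2:3][C:1](=[O:2])CC#N` is a ketone: C1 carries the double bond to O2, and its two other neighbours are C3 and the methylene carbon of a cyanomethyl group. C3 is a methylene carbon too, with two hydrogens, and its two other neighbours are C1 and B6. B6 has three bonds, all to carbon: two go to methyl groups and the third goes to C3. No atom in the molecule carries a formal charge, and O2 has no bond to boron at this end.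

Now the other end. In `[CH2:3]=[C:1](CC#N)[O:2][B:6](C)C`, B6 sits on O2. B6 keeps both methyl groups, and its third bond now goes to oxygen. O2 links B6 and C1. C1 is doubly bonded to C3, which is now a methylene end with two hydrogens. The cyanomethyl group stays on C1, unchanged as drawn.

Which bonds change, then? One bond forms: B6-O2. One bond breaks: B6-C3. C3-C1 rises to a double bond, and C1-O2 drops to a single bond. So four bonds take part, all among the same four atoms: B6, C3, C1 and O2. Boron moves from one end of the chain C3, C1, O2 to the other end, with C1 between them. No hydrogen moves.

What sits at the reacting atoms beyond that? B6 bears the two methyl groups. C1 bears the cyanomethyl group, which puts the cyano group one methylene carbon away from C1. C3 bears two hydrogens. O2 bears nothing besides its bonds to the reacting atoms, on either side of the reaction. The methyl groups and the cyanomethyl group keep all their bonds as drawn.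

Two questions remain for this step: how far along its path the saddle point lies, and where that places the step among its own kind.

At B3LYP-D3(BJ)/def2-SVP in the gas phase: electronic energies, counted from the minimum at the reactant end of the path; a bond's progress is the share made of its change in Wiberg bond order between the path's two ends. The barrier comes to 11.2 kcal/mol, the reaction energy to -19.4 kcal/mol. At the saddle point B6-O2 measures 1.61 Å (bond order 0.66) and B6-C3 measures 1.85 Å (bond order 0.59). On the mean the two forming and breaking bonds have come 47% of their way at the saddle point; the 59 steps of its class computed alike show a median of 52%, eight of ten between 49% and 54%: this step lies under the lower end of that span. Cut in two at their median reaction energy, -13.4 kcal/mol, these steps stand so: the more downhill half has its saddle points at a median of 51%, the other half at 52%: within a point of each other: in this class the two halves do not part; this step is of the more downhill half. Taken class by class, 154 classes computed alike: the classes' saddle points lie at a median of 26% in the third with the most downhill median reaction energies (-108.0 kcal/mol to -35.0 kcal/mol), 39% in the middle third, 51% in the third at the uphill end (-10.0 kcal/mol to +38.3 kcal/mol); this step's class, at -13.4 kcal/mol, belongs to the middle third; for related steps textbooks know this direction, the more downhill the earlier the saddle point, as the Hammond postulate. In 51 of every 100 steps of this step's class the bond that stands in B6-O2's place is further along at the saddle point than the one in B6-C3's, in 0 the other way round; in 49 the two are level or no call can be made; in this step B6-O2 is the further along. A next step of this step's class has 3 points to allow for around the class's median: eight of ten or more of its steps keep within that.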